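How high is the barrier when one aromatic ring swings past its neighbour? I have three drawings to work through today. The step, each time, is the passage of two joined aromatic rings through a common plane. Each drawing has a ring on either side of a single bond, and the atoms flanking that bond are where I look first. The origin of the energies and coordinates is a neural network potential, OrbMol v2.

First comes `[c:5]1([F:8])ccc[cH:3][c:2]1-[c:7]1[cH:1]c2ccc(N(C)C)cc2n[c:9]1[NH2:4]`, compound P. A fused core of two six-membered rings, one holding a ring nitrogen, is joined through C7-C2 to a fluorophenyl ring. The dimethylamino group sits on the far side of the core, well away from the moving part. Next to the axis of compound P, C9 bears an amino group, C1 bears a hydrogen, C5 bears a fluorine and C3 bears a hydrogen. At the transition state C5 of compound P faces C1 and C3 faces C9. The twist about C2-C7 of compound P goes from about 55° in the first minimum to 11° in the transition structure and to about 55° in the second minimum. Where C5 of compound P passes C1, F8···H1 closes to 1.99 Å at the saddle point. C9-N4 of compound P turns as well on the way.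

Next is `COc1c(OC)c(OC)c[c:11](c1)-[c:16]1[c:17](-[c:15]2[c:14](F)c(OC)cc[cH:10]2)[cH:13]sc1`, compound Q. Its centre is a five-membered ring with one sulfur. Through C17-C15 that ring holds a phenyl ring carrying a fluorine and a methoxy group, and the neighbouring C16 holds a phenyl ring with three methoxy groups on adjacent carbons. The methoxy group on the fluorinated ring sits on the carbon bonded to C14. Next to the axis of compound Q, C14 bears a fluorine, C10 bears a hydrogen, C16 bears an aryl ring and C13 bears a hydrogen. At the saddle point C16 of compound Q faces C10 and C13 faces C14. In the first minimum the twist about C17-C15 of compound Q is about 55°, at the saddle point 0°, in the second minimum about 55°. At the transition state, where C16 of compound Q meets C10, C11···H10 is down to 2.25 Å. A turn about C16-C11 of compound Q comes with the motion.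

Last is `[Cl:22][c:21]1[c:23](-[c:20]2[c:25](nc(NC(c3ccnn3C)=O)c[cH:18]2)N)[cH:24]ccc1`, compound R. A six-membered ring with one ring nitrogen carries a chlorophenyl ring through C20-C23. The amide nitrogen sits on a ring carbon bonded to that ring nitrogen, and the amide leads on to a methylated five-membered ring with two adjacent nitrogens. Of the four atoms beside the axis of compound R, C24 bears a hydrogen, C21 bears a chlorine, C18 bears a hydrogen and C25 bears an amino group. Going through the plane brings C21 of compound R past C18 and C24 past C25. The angle between the two ring planes of compound R goes from about 65° in the first minimum to 7° at the saddle and to about 70° in the second minimum. At the transition state, where C21 of compound R meets C18, Cl22···H18 is down to 2.26 Å.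

With the drawings done, the question left is this: how do the three barriers rank? Values are gas-phase electronic energy, counted from the starting minimum. The computation yields a climb of 11.2 kcal/mol to the saddle point for compound P. Each barrier comes from one starting conformer only. Next I read off a 5.3 kcal/mol barrier for compound Q. The third entry is a saddle point 16.5 kcal/mol above the start for compound R. Ranked by rising barrier: compound Q, compound P, compound R. End minus start of compound P comes to 0.0 kcal/mol, and the two count as level. The end minus the start of compound Q comes to 0.0 kcal/mol, and the two count as level. These are different molecules, so a gap in barrier need not come from the axis alone. End minus start of compound R is 0.4 kcal/mol, too little to call one the lower. One saddle point was found in each molecule, and more may exist. Before I file these, one note on where the energies come from. The potential aims to copy ωB97M-V in def2-TZVPD.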